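Two bonds have to be made in `CC[C:4]#[N+:9][N-:2]C.Cl[C:5]#[CH:6]>>CC[c:4]1[n:9][n:2](C)[c:5](Cl)[cH:6]1`, C4-C6 and N2-C5, and no link between two atoms is cut. The step drawn here, read from left to right, is a 1,3-dipolar cycloaddition of a nitrile imine to an alkyne. The nitrile imine `CC[C:4]#[N+:9][N-:2]C` is a chain of three atoms, C4, N9 and N2: C4 carries an ethyl group and a triple bond to N9, N9 has the formal plus charge, and N2 carries a methyl group and the formal minus charge. The alkyne `[CH:6]#[C:5]Cl` has the triple bond C6-C5, with chlorine on C5 and hydrogen on C6. The product `CC[c:4]1[cH:6][c:5](Cl)[n:2](C)[n:9]1` is a neutral five-membered ring of C4, N9, N2, C5 and C6: the new C4-C6 bond joins the ethyl-bearing carbon to the hydrogen-bearing carbon, the new N2-C5 bond joins the methyl-bearing nitrogen to the chlorine-bearing carbon, and N9 bears no group. Barriers from the separated molecules, in electronic energy, in the gas phase, on geometries optimised at B3LYP-D3(BJ)/def2-SVP. This step's barrier is 9.4 kcal/mol at B3LYP/def2-SVP and 3.8 kcal/mol at B3LYP-D3(BJ)/def2-SVP: it moves by -5.6 kcal/mol. Its class, 112 steps computed alike, has a median of -6.0 kcal/mol for that change, with eight of ten from -7.6 kcal/mol to -4.8 kcal/mol: this step lies inside that span. Take the barrier at B3LYP/def2-SVP of a next step computed alike and add the median of its class; the barrier at B3LYP-D3(BJ)/def2-SVP should lie within 1.6 kcal/mol of that: of the steps counted, eight of ten or more bear that out. This step's own barriers, 9.4 kcal/mol at B3LYP/def2-SVP and 3.8 kcal/mol at B3LYP-D3(BJ)/def2-SVP, differ by 5.6 kcal/mol; the sum with the median, 3.4 kcal/mol, is 0.4 kcal/mol off, within the allowance. This step belongs to the 112 steps counted.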